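`[CH:8]#[N+:4][O-:5].CC(=O)O[C:2]1=[CH:6]CCCC1`

Student: How far does the barrier of this cycloaddition depend on the level at which I quote it?

Tutor: Begin with the ring of five atoms in which the bonds change at the saddle point: C8, N4 and O5 from `[CH:8]#[N+:4][O-:5]`, C2 and C6 from `CC(=O)O[C:2]1=[CH:6]CCCC1`. The three-atom partner carries a formal positive charge on N4 and a formal negative charge on O5. In the other partner C2 bears the acetoxy group and is joined by a double bond to C6 inside a six-membered carbon ring. Two bonds form: C8-C6 is a new bond, and O5-C2 is a new bond. Within the partners, C8-N4 drops to a double bond and C6-C2 drops to a single bond. The product `CC(=O)O[C@@:2]12CCCC[C@@H:6]1[CH:8]=[N:4][O:5]2` then has a new five-membered ring that shares C2 and C6 with the old carbon ring.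

Now to your question. The saddle point and the minima on both sides were optimised at B3LYP-D3(BJ)/def2-SVP; every other level is a single point on those geometries. Two things are open. How high is the barrier at each of the three levels? And what does each level give for the reaction energy?

A convention comes before any energy: what follows is electronic energy at B3LYP-D3(BJ)/def2-SVP in the gas phase wherever nothing else is named, with each barrier counted from the separated molecules.

For the barriers, the barrier in electronic energy above the separated molecules in the gas phase, always with the saddle point and the minima on both sides as optimised at B3LYP-D3(BJ)/def2-SVP, comes to 11.4 kcal/mol at B3LYP-D3(BJ)/def2-SVP, 14.9 kcal/mol at M06-2X/6-31G(d) and 11.8 kcal/mol at PBE0-D3(BJ)/def2-SVP.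

The reaction energies belong in a paragraph of their own. At the geometry's own level the cycloaddition has a reaction energy in electronic energy between the separate, relaxed molecules of the two sides at B3LYP-D3(BJ)/def2-SVP in the gas phase that comes to -46.7 kcal/mol. The next level in the row assigns it a reaction energy in electronic energy between the separate, relaxed molecules of the two sides at M06-2X/6-31G(d)//B3LYP-D3(BJ)/def2-SVP in the gas phase that comes to -57.8 kcal/mol. The remaining level yields a reaction energy in electronic energy between the separate, relaxed molecules of the two sides at PBE0-D3(BJ)/def2-SVP//B3LYP-D3(BJ)/def2-SVP in the gas phase that comes to -53.1 kcal/mol.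

What is left are the shifts of the barrier against the geometry's own level, in the same order of levels. For one of them, in electronic energy in the gas phase, the change from B3LYP-D3(BJ)/def2-SVP to M06-2X/6-31G(d)//B3LYP-D3(BJ)/def2-SVP raises the barrier, counted from the separated molecules, by 3.5 kcal/mol. For the other, in electronic energy in the gas phase, the change from B3LYP-D3(BJ)/def2-SVP to PBE0-D3(BJ)/def2-SVP//B3LYP-D3(BJ)/def2-SVP moves the barrier, counted from the separated molecules, by 0.4 kcal/mol, which counts as about the same.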